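`[CH:7]#[N+:6][NH-:1].C[C:8](C1CCC1)=[CH2:9]`

Let us start with the ring on the board, five atoms in a closed loop: C7, N6, N1, C9, C8. Two of its links are missing at the outset, and those are the bonds we have come to talk about. Here is the reaction as drawn: `[CH:7]#[N+:6][NH-:1].C[C:8](C1CCC1)=[CH2:9]>>C[C@@:8]1(C2CCC2)[CH:7]=[N:6][NH:1][CH2:9]1`. The step drawn here, read from left to right, is a 1,3-dipolar cycloaddition of a nitrile imine to an alkene.

Take the three-atom chain in the drawing. C7 carries one hydrogen and a triple bond to N6, and N6 is joined to N1, which also carries one hydrogen. In the alkene, C8 bears a methyl group and a cyclobutane ring, and it is double-bonded to C9, the methylene end.

The drawing pairs the ends: C7 goes to C8 and N1 goes to C9, so two bonds form, C7-C8 and N1-C9. C8-C9 drops to a single bond. C7-N6 is drawn triple on one side and double on the other. In the five-membered ring on the right, C8 holds four carbon neighbours: the methyl group, the cyclobutane ring, C7 and C9.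

We want to know where along the path the transition state lies, how high it stands, and whether it is early or late. We settle two conventions on the board. One for the heights: unless the sentence names something else, read every energy as electronic energy at B3LYP-D3(BJ)/def2-SVP in the gas phase and every barrier as measured from the complex of the two partners. One for the bonds: by bond order is meant the Wiberg bond order in the IAO basis, by charge the IAO charge.

Now we put our fingers on C7 and C8, and on N1 and C9, and walk from the reactant end. What are the two distances partway up, and what energy goes with them? At 26% of the stretch of the path in which the bonds change, the electronic energy at B3LYP-D3(BJ)/def2-SVP in the gas phase is 13.9 kcal/mol above the complex of the two partners, with C7-C8 at 2.38 Å (bond order 0.19), N1-C9 at 2.47 Å (0.18).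

Where does the transition state lie? The transition state is reached at 32% of the stretch of the path in which the bonds change. And how high is it? The climb comes out as a 14.4 kcal/mol barrier at B3LYP-D3(BJ)/def2-SVP in the gas phase, in electronic energy, above the complex of the two partners. Beside it stands a 16.1 kcal/mol barrier at ωB97M-V/def2-TZVP//B3LYP-D3(BJ)/def2-SVP in the gas phase, in electronic energy, above the complex of the two partners. Is this transition state early or late? Early or late is judged here by the bond orders: on average the two forming bonds have come 25% of their way at the transition state (early under 40%, late over 60%), which makes it early; the place on the way, in per cent of the stretch, is a second measure. The path runs in one stage.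

We walk on and look at C7-C8 and N1-C9 once more: at 96% of the stretch of the path in which the bonds change, the electronic energy at B3LYP-D3(BJ)/def2-SVP in the gas phase is 36.8 kcal/mol below the complex of the two partners, with C7-C8 at 1.60 Å (bond order 0.93), N1-C9 at 1.72 Å (0.90). The point at 96% of that stretch is not the path's end: its energy stands 17.0 kcal/mol above the minimum at the product end of the path. The calculation gives a -53.8 kcal/mol reaction energy at B3LYP-D3(BJ)/def2-SVP in the gas phase, in electronic energy, between the minima at the two ends of the path.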